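The question is which bonds change in this step, what the transition state looks like and how high the barrier is.

The structures as drawn are `O1[C@H](C[C@H:6]([O:2][C:3](C)=[O:1])[C@H:8]1COC([C@H](CC(O)=O)N)=O)n1c([nH]c(c(F)c1)=O)=O>>[O:2]=[C:3]([OH:1])C.[nH]1c(c(cn(c1=O)[C@H]1C[CH:6]=[C:8](O1)COC(=O)[C@@H](N)CC(=O)O)F)=O`. In the reactant an acetate group sits on the ring carbon C6 through O2, and O1 is its carbonyl oxygen on C3. The neighbouring ring carbon C8 carries H8, the ring oxygen and a side chain with an ester group. The ring has five members, one oxygen and four carbons, and one of those carbons bears a nitrogen heterocycle. One bond forms and two break: O1-H8 forms, while O2-C6 and C8-H8 break. C3-O1 drops to a single bond, C3-O2 rises to a double bond, and C6-C8 rises to a double bond in the ring of the product.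

The reaction is a loss of acetic acid from an acetate.

The forecaster reasoned that O1 would pull H8 from C8 while O2-C6 broke. The forecaster argued that a secondary centre at C6 would support charge better than a primary one. The forecaster reasoned that the ring oxygen on C8 would disfavour positive charge at C6. It reasoned that the same oxygen would acidify H8 and conjugate with the developing double bond. The forecaster expected these effects to nearly cancel in the barrier. The forecaster pictured H8 roughly central between C8 and O1. The forecaster expected O1-H8 to be slightly shorter than C8-H8, and it reasoned that the acetate oxygen would be strongly basic once the leaving group had largely departed.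

Now the geometry. The computation gives an O2-C6 separation of 1.44 Å at the path's start and C8-H8 at 1.09 Å at the start of the path. The computed saddle point shows an O1-H8 length of 1.24 Å and O2-C6 at 1.97 Å and C8-H8 at 1.36 Å. For the bond to the carbonyl oxygen, the guess of 1.29 Å for O1-H8 is 0.05 Å longer than the calculated value. The guess of 1.32 Å for C8-H8 is 0.04 Å shorter than the calculated value.

How far have the bonds changed in this structure? Wiberg bond orders were taken from GFN2-xTB. The saddle point has an O1-H8 bond order of 0.43 at the saddle, an O2-C6 bond order of 0.33 and a C8-H8 bond order of 0.39. Around C3 it has a C3-O1 bond order of 1.39 and a C3-O2 bond order of 1.49, and the ring carries a C6-C8 bond order of 1.33.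

How high is this saddle point? Behind structures and energies stands OrbMol v2, which is a neural network potential. The potential mimics ωB97M-V in def2-TZVPD. A small network taught on like steps at the potential's target DFT level adjusted the electronic energies and left the geometries unchanged. Energies are gas-phase electronic energy, counted from the starting minimum. The climb comes out as a 51.4 kcal/mol barrier. The blind forecast of 46.0 kcal/mol for the barrier lies 5.4 kcal/mol under the calculated value. The barrier comes from a single starting conformer.

Where does the step finish? The calculation yields a 10.3 kcal/mol reaction energy from the first minimum to the last, where the products stay together as one complex. Zero-point energy is missing from the electronic energies, and a hydrogen moves in this step.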